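Task: follow the reaction `C[c:1]1[n:5][cH:6][cH:10][n:3][n:11]1.C[CH:4]=[CH2:9]>>C[C@@:1]12[N:5]=[CH:6][C@@H:10]([N:3]=[N:11]1)[C@H:4](C)[CH2:9]2` along its path, from the two partners at the reactant end to the product end, and state how high the barrier is and how the bonds change.

The azine `C[c:1]1[n:5][cH:6][cH:10][n:3][n:11]1` is a six-membered ring that holds three nitrogen atoms. A methyl group sits on C1, whose ring neighbours are N5 and N11. C10 carries a hydrogen, and its ring neighbours are C6 and N3. C1 and C10 lie opposite each other in the ring, with N5 and C6 along one edge and N11 and N3 along the other. The alkene `C[CH:4]=[CH2:9]` has a methyl group on C4, and C9 is its methylene end. A methyl group thus sits on a reacting atom in each partner. As drawn, C1-C9 forms and C10-C4 forms, so each end of the alkene gains a bond to the ring. As drawn, from left to right, this step is a Diels-Alder reaction of an azine with an alkene. The drawn product is `C[C@@:1]12[N:5]=[CH:6][C@@H:10]([N:3]=[N:11]1)[C@H:4](C)[CH2:9]2`. In it, N11-N3 rises to a double bond, N5-C6 rises to a double bond and C9-C4 drops to a single bond. C1 keeps its methyl group, and C4 keeps the methyl group of the alkene.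

In the calculation, the level is B3LYP-D3(BJ)/def2-SVP in the gas phase and the energies are given in electronic energy, unless something else is named; a barrier is counted from the complex of the two partners. Throughout, the charges are IAO charges and the bond orders are of Wiberg's kind, in the IAO basis.

The atoms to look at are C1 and C9, then C10 and C4. 26% into the stretch of the path in which the bonds change, the electronic energy at B3LYP-D3(BJ)/def2-SVP in the gas phase stands at 15.7 kcal/mol above the complex of the two partners; C1-C9 is 2.37 Å long (bond order 0.15), C10-C4 is 2.42 Å long (0.13).

Where does the transition state lie? The transition state lies at 53% of the stretch of the path in which the bonds change.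

How high does the energy stand there? The calculation gives a barrier in electronic energy above the complex of the two partners at B3LYP-D3(BJ)/def2-SVP in the gas phase that comes to 21.4 kcal/mol. Beside it stands a barrier in electronic energy above the complex of the two partners at ωB97M-V/def2-TZVP//B3LYP-D3(BJ)/def2-SVP in the gas phase that comes to 23.3 kcal/mol.

How far have the forming bonds come at that transition state? The two forming bonds have made 42% of their change in bond order at the transition state, on average: by that measure (under 40% early, over 60% late) it is central; where it lies on the way, in per cent of the stretch, is another measure. At the transition state, C1-C9 and C10-C4 are about equally far along.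

Do C1-C9 and C10-C4 change together or one after the other? Along the path C1-C9 and C10-C4 change together. C1-C9 reaches half of its change at 57% of the stretch of the path in which the bonds change, and C10-C4 reaches half of its change at 59% of that stretch. Along the path the bonds change in one stage.

The atoms to look at once more are C1 and C9, then C10 and C4. 95% into the stretch of the path in which the bonds change, the electronic energy at B3LYP-D3(BJ)/def2-SVP in the gas phase stands at 2.5 kcal/mol below the complex of the two partners; C1-C9 is 1.69 Å long (bond order 0.87), C10-C4 is 1.73 Å long (0.85).

At 95% of that stretch the path is not yet at its end: the energy there lies 7.5 kcal/mol above the minimum at the product end of the path. The calculation finds a reaction energy of -10.0 kcal/mol in electronic energy between the minima at the two ends of the path at B3LYP-D3(BJ)/def2-SVP in the gas phase. B3LYP-D3(BJ)/def2-SVP puts this step's reaction energy too high: on the same geometries ωB97M-V/def2-TZVP gives -15.4 kcal/mol.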